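Student: Could you walk me along this reaction, from the two molecules on the left to the ring on the right: `C[N+:7](=[CH2:3])[N-:2]C(=O)C(F)(F)F.CO/[CH:6]=[CH:9]/C>>CO[C@H:6]1[CH2:3][N:7](C)[N:2](C(=O)C(F)(F)F)[C@@H:9]1C`?

Gladly, and we will take it slowly. Stand at the reactant end of the path and read the two molecules as drawn. The left one is `[CH2:3]=[N+:7](C)[N-:2]C(=O)C(F)(F)F`. Its C3 is a methylene end, joined by a double bond to N7. N7 carries a methyl group and the formal positive charge. N7 is also bonded to N2, which has the formal negative charge and bears the acyl group that ends in trifluoromethyl. The right one is `C/[CH:9]=[CH:6]/OC`. Its C6 and C9 share a double bond; C6 carries the methoxy group and C9 a methyl group.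

As drawn, from left to right, this step is a 1,3-dipolar cycloaddition of an azomethine imine to an alkene.

Now read the right side of the drawing. The product `CO[C@H:6]1[CH2:3][N:7](C)[N:2](C(=O)C(F)(F)F)[C@@H:9]1C` holds a five-membered ring with two nitrogen atoms side by side. In that ring C3 is bonded to C6, and N2 is bonded to C9. Two bonds form, then: C3-C6 and N2-C9. C3-N7 drops to a single bond, and C6-C9 drops to a single bond. N7 and N2 carry no formal charge in the ring. The methoxy group stays on C6, and the acyl group stays on N2. The calculation has an endo transition state on this path, with the methyl group on the alkene as the reference group.

One convention for the energies: unless something else is named, barriers are counted from the complex of the two partners and given in electronic energy, in the gas phase, at B3LYP-D3(BJ)/def2-SVP. One for the bonds: the bond orders are of Wiberg's kind, in the IAO basis.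

Look at the two pairs of atoms that have to bond, C3 with C6 and N2 with C9: the point at 1% of the stretch of the path in which the bonds change has an electronic energy at B3LYP-D3(BJ)/def2-SVP in the gas phase of 6.2 kcal/mol above the complex of the two partners, with 2.66 Å for C3-C6 (bond order 0.07), 2.59 Å for N2-C9 (0.05).

Where does the transition state lie? The transition state comes at 44% of the stretch of the path in which the bonds change. How far have the two forming bonds come there? At the transition state the two forming bonds stand, on average, at 38% of their change in bond order; under 40% counts as early and over 60% as late, so it is early; the per cent of the stretch measures something else, the place on the way. How high does it stand? In the calculation the climb comes out as a 16.4 kcal/mol barrier at B3LYP-D3(BJ)/def2-SVP in the gas phase, in electronic energy, above the complex of the two partners. Right beside it stands a 20.4 kcal/mol barrier at ωB97M-V/def2-TZVP//B3LYP-D3(BJ)/def2-SVP in the gas phase, in electronic energy, above the complex of the two partners. The path has a single stage.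

Keep your eye on C3-C6 and N2-C9 as we go on: the point at 75% of the stretch of the path in which the bonds change has an electronic energy at B3LYP-D3(BJ)/def2-SVP in the gas phase of 0.3 kcal/mol above the complex of the two partners, with 1.67 Å for C3-C6 (bond order 0.87), 1.94 Å for N2-C9 (0.66).

The path goes on beyond the point at 75% of that stretch: the energy there is still 33.5 kcal/mol above the minimum at the product end of the path. The calculation gives a -33.2 kcal/mol reaction energy at B3LYP-D3(BJ)/def2-SVP in the gas phase, in electronic energy, between the minima at the two ends of the path.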